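The forecaster could see the two reactants, `C[CH:1]=[CH2:3]` and `C=[C:4](C)[NH:6]N`, the product `C=[C:4](C)[CH2:3][CH:1](C)[NH:6]N`, and which bonds change between them. It could see no geometry of the saddle point, no bond order and no energy.

What the drawings say is plain enough. In the reactants N6 is bonded to C4, and C1 and C3 share the double bond of the alkene. In the product C4-C3 is a new bond, N6-C1 is a new bond, and N6-C4 is lost. C1-C3 drops to a single bond. The methylene double bond on C4 is drawn on both sides. C1 carries a methyl group, C4 carries another, and N6 carries a second nitrogen. The four reacting atoms, C1, C3, C4 and N6, make up a ring of four atoms at the transition state.

The forecaster reasoned that a swap of bonds around four centres should be hard. It argued that the orbitals could not overlap well around so small a ring, so the barrier should be high. The forecaster thought the groups would help only a little. In the forecaster's view the lone pair on N6 could steady positive charge on C4, and the neighbouring nitrogen should make N6 easier to release. The forecaster assumed that the two methyl groups would support whatever charge or radical character gathers on C1 and C4. It reasoned that the plain alkene would bring no electronic push of its own. The forecaster expected heat to be given off, since a pi bond is traded for a sigma bond, and it thought that this should pull the transition state toward the reactant side. It argued that the four-centre arrangement would force both new bonds to be partly made there, so the transition state was guessed to be central. The forecaster expected the two new bonds to stand at nearly equal distances, with the carbon-carbon contact slightly the longer.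

The RGD1 data set reports no path followed from this saddle point at a DFT level; it assigned the saddle point to this reaction with a trained classifier. The saddle point and the energies are the set's: electronic energies at B3LYP-D3/TZVP in the gas phase, each side as the set optimised it, each molecule on its own. Ours, at B3LYP-D3(BJ)/def2-SVP on the set's geometries, are the bond orders (Wiberg, IAO basis) and the IAO charges.

The geometry comes first, beginning with the carbon-carbon contact. The optimised saddle point has C4-C3 at 2.26 Å at the transition state. The forecast of 2.20 Å for C4-C3 came out 0.06 Å too short, which counts as a hit. The nitrogen side of the ring is next, where the structure shows N6-C1 at 1.62 Å. On that distance, the forecast of 2.10 Å for N6-C1 came out 0.48 Å too long. The bond that has to go can be set beside it: N6-C1 at the transition state, 1.62 Å, is longer than N6-C4, 1.51 Å.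

The bond orders describe the same picture in another currency. For the two new bonds, the bond order of C4-C3 at the transition state, 0.34, is smaller than that of N6-C1, 0.74. The departing bond keeps a bond order of 0.88 for N6-C4 at the transition state, and the former double bond of the alkene shows a bond order of 1.14 for C1-C3.

How far has each bond changed, measured between reactant and product? For the two new bonds: N6-C1 stands at 73% of its change in bond order, and C4-C3 stands at 33% of its change in bond order. For the breaking bond, N6-C4 stands at 23% of its change in bond order. Over the set, the three forming and breaking bonds have made 43% of their change in bond order on average. As to where that places the saddle point, the blind forecast that the transition state would be central holds: the saddle point is central.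

Now the energies. The product side comes out with a reaction energy that comes to -19.4 kcal/mol. The way back has a reverse barrier of 76.7 kcal/mol above the product. In the forward direction the calculation finds a barrier of 57.4 kcal/mol above the separate reactants. The blind forecast of 45.0 kcal/mol for the barrier came out 12.4 kcal/mol too low.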